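Question: for the step `C1(=O)N(C[C@H]2O[C@@H](n3cnc4c3n[c:4](nc4N)[Cl:6])[C@@H]([C@@H]2OC(=O)C)OC(=O)C)C(=O)c2c1cccc2.C1CCC[NH:1]1>>n1(c2c(c(N)n[c:4](n2)[NH+:1]2CCCC2)nc1)[C@@H]1O[C@H](CN2C(c3c(cccc3)C2=O)=O)[C@H]([C@H]1OC(=O)C)OC(=O)C.[Cl-:6]`, what does "the barrier" mean, and how many numbers can that phrase stand for?

C4-N1 has to form and C4-Cl6 has to break. Both bonds meet at C4, a ring carbon with a ring nitrogen on each side. N1 is the ring nitrogen of the pyrrolidine and bears one hydrogen. In the product N1 keeps that hydrogen and carries a formal positive charge, and Cl6 stands apart as chloride. The two ester groups and the imide group are the same on both sides. As drawn, the step is an attack by a neutral amine on a chlorine-bearing heteroaryl carbon.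

How high does the saddle point between these two sides stand? Which kind of energy is that height given in? From where is it counted?

Values are gas-phase electronic energy, counted from the separated molecules, unless said otherwise. OrbMol v2 (a neural network potential) provided both geometries and energies. The calculation gives the step a 7.2 kcal/mol barrier, in electronic energy, above the isolated molecules. The path started from a single initial conformer.

What happens to this number when the kind of energy changes? The next kind on hand is free energy, with its low modes treated after Grimme. That treatment places each vibration between an oscillator and a free rotor, and the softer the vibration, the closer to the rotor. Free energy (298 K, 1 atm, low modes after Grimme) in place of electronic energy lifts the barrier counted from the separate molecules by 16.5 kcal/mol. The step then shows a 23.7 kcal/mol barrier, in free energy, above the separate molecules.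

From where else can the barrier be counted? The substrate and the pyrrolidine also have a minimum in which the two lie together, and that minimum offers a second zero. Counting from the partners' complex instead of the isolated molecules puts 11.2 kcal/mol on the electronic barrier. The saddle point then stands at an 18.4 kcal/mol barrier, in electronic energy, above the partners' complex. In free energy the same zero gives a 20.8 kcal/mol barrier, in free energy, above the partners' complex.

And where does the step lead? The step has a -17.4 kcal/mol reaction energy, in electronic energy, from start to end of the path, with the products together as an ion pair (counted from the reactants' complex, not from the separated molecules). The potential approximates ωB97M-V/def2-TZVPD. The energy of the saddle point was lowered by three tenths of a kcal/mol, a correction fitted to DFT on like steps.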